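I look at what the forecaster saw: `CC1=CC[C@@H]2C[C@H]1[C@@H](c1ccnc3ccccc13)[N@+:6]([CH2:7][CH:1]=[CH2:3])([O-:8])C2(C)C>>CC1[C@H]2C[C@@H](CC=1)C(C)(C)[N:6]([C@@H]2c1c2ccccc2ncc1)[O:8][CH2:3][CH:1]=[CH2:7]`. The forecaster reasoned that the separated charges on N6 and O8 would be neutralised in the product. It reasoned that this large driving force should leave both partial bonds long at the saddle point.

In kind, the step is a [2,3]-sigmatropic shift of an N-allyl amine oxide.

I fix what the drawing gives me. C3-O8 forms. C7-N6 breaks. C3-C1 becomes a single bond. C1-C7 rises to a double bond. Good. Now I go back to the forecaster.

The forecaster pictured N6 as hemmed in by a quaternary carbon with two methyl groups and by a methine with the quinolinyl group. It reasoned that this packing should weaken C7-N6. It expected that loosening the allyl group should ease the packing and lower the barrier below that of a simple dimethyl allyl amine oxide. The forecaster judged the oxide oxygen a strong nucleophile in the gas phase. It argued that internal electrostatic contact between the oxide and nearby hydrogens should stabilise the reactant. It assumed that the cyclic geometry should cost something too. The forecaster reasoned that the cationic nitrogen should be a good leaving group. It expected C7-N6 to stretch strongly under the packing. It expected C3-O8 to be long at the saddle point.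

That is the reasoning from the structures. I turn to the calculation.

The energies and coordinates were taken from a neural network potential named OrbMol v2. For the energies, counting starts at the reactant-side minimum, in gas-phase electronic energy.

Height comes first. The computation shows a barrier of 19.2 kcal/mol. The blind forecast of 17.0 kcal/mol for the barrier came out 2.2 kcal/mol too low. I note the overall energy of the step as well. Next comes a reaction energy that comes to -23.2 kcal/mol from start to end of the path. The path started from a single starting conformer.

Now the bonds. For these, bond orders are of Wiberg's kind, by GFN2-xTB. I set the two drawn bonds side by side: a C3-O8 bond order of 0.32 in the transition state and a C7-N6 bond order of 0.39. Around C1, the allyl frame carries a C1-C7 bond order of 1.41 and a C3-C1 bond order of 1.54.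

Then the lengths. I take the bond that breaks. C7-N6 shows C7-N6 of length 1.53 Å at the reactant end of the path, then a C7-N6 distance of 2.04 Å in the transition state. The guess of 1.95 Å for C7-N6 was 0.09 Å too short.

One bond remains, the one that forms. C3-O8 shows C3-O8 of length 1.43 Å at the product end, then a C3-O8 distance of 2.10 Å in the transition state. The forecast of 2.05 Å for C3-O8 turned out 0.05 Å too short. The potential was fitted to ωB97M-V in def2-TZVPD. The energy of the saddle point was lowered by three tenths of a kcal/mol, a shift fitted to DFT on like steps.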